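Before any number, what does the drawing itself show? The step is `CC(=O)/[CH:9]=[CH:5]/[CH:4]=[CH:2]/COC[CH:7]=[CH2:6]>>CC(=O)[C@@H:9]1[CH2:6][C@@H:7]2COC[C@@H:2]2[CH:4]=[CH:5]1`. C9 carries an acetyl group, and C2 carries a methylene that leads through an oxygen and a second methylene to C7. C5-C9 and C2-C4 are the double bonds of one conjugated run, with C4 and C5 bearing only hydrogen. C7-C6 is a third double bond at the far end of the tether, and C6 is a methylene end. C2-C7 and C9-C6 form. C4-C5 rises to a double bond, while C5-C9, C2-C4 and C7-C6 each drop to a single bond. The product holds a six-membered carbocycle fused to a five-membered ring that contains the oxygen. As drawn, from left to right, this step is an intramolecular Diels-Alder reaction. The saddle point in the calculation is cis, with the carbonyl group on C9 s-cis.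

What has to be known now? How high is the barrier, where does the count start, and does the figure move with the method or the surroundings? Any number needs its terms, and here the level is ωB97M-V/def2-TZVP//B3LYP-D3(BJ)/def2-SVP in the gas phase, the energies are given in electronic energy and a barrier is counted from the reactant at its lowest located minimum, unless something else is named. On those terms, the calculation finds a barrier that comes to 25.5 kcal/mol in electronic energy above the reactant at its lowest located minimum at ωB97M-V/def2-TZVP//B3LYP-D3(BJ)/def2-SVP in the gas phase.

What if the count starts at the end of the path itself? The same saddle point then has a barrier that comes to 21.7 kcal/mol in electronic energy above the minimum at the reactant end of the path at ωB97M-V/def2-TZVP//B3LYP-D3(BJ)/def2-SVP in the gas phase.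

What happens to the figure when the structures stay and the method changes? Level after level on the same structures (the saddle point and the minima on both sides, from B3LYP-D3(BJ)/def2-SVP), the barrier in electronic energy above the reactant at its lowest located minimum in the gas phase reads 21.5 kcal/mol at B3LYP-D3(BJ)/def2-SVP, 27.8 kcal/mol at B3LYP/6-31G(d), 23.2 kcal/mol at M06-2X/6-31G(d) and 25.5 kcal/mol at ωB97M-V/def2-TZVP. How far does each of two readings stand from the one belonging to the geometries? From B3LYP-D3(BJ)/def2-SVP to B3LYP/6-31G(d)//B3LYP-D3(BJ)/def2-SVP the barrier, counted from the reactant at its lowest located minimum, rises by 6.3 kcal/mol; both barriers are in electronic energy in the gas phase. Beside that stands a second shift: from B3LYP-D3(BJ)/def2-SVP to M06-2X/6-31G(d)//B3LYP-D3(BJ)/def2-SVP the barrier, counted from the reactant at its lowest located minimum, rises by 1.7 kcal/mol; both barriers are in electronic energy in the gas phase.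

Can a surrounding continuum move the barrier? Two media remain to be tested, each with two models. For the first, the barrier, counted from the reactant at its lowest located minimum, moves by 0.1 kcal/mol on the way from the gas phase into a conductor-like polarizable continuum model of acetonitrile, at B3LYP-D3(BJ)/def2-SVP, in electronic energy: the two values count as about the same, and the barrier, counted from the reactant at its lowest located minimum, moves by 0.1 kcal/mol on the way from the gas phase into the SMD (solvation model based on density) continuum model of acetonitrile, at B3LYP-D3(BJ)/def2-SVP, in electronic energy: the two values count as about the same. For the second, the barrier, counted from the reactant at its lowest located minimum, moves by 0.0 kcal/mol on the way from the gas phase into a conductor-like polarizable continuum model of toluene, at B3LYP-D3(BJ)/def2-SVP, in electronic energy: the two values count as about the same, and the barrier, counted from the reactant at its lowest located minimum, moves by 0.4 kcal/mol on the way from the gas phase into the SMD (solvation model based on density) continuum model of toluene, at B3LYP-D3(BJ)/def2-SVP, in electronic energy: the two values count as about the same.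

Where does the step lead? The ring closure has a -34.8 kcal/mol reaction energy in electronic energy between the minima at the two ends of the path at B3LYP-D3(BJ)/def2-SVP in the gas phase. The calculation also assigns it a -40.0 kcal/mol reaction energy in electronic energy between the minima at the two ends of the path at ωB97M-V/def2-TZVP//B3LYP-D3(BJ)/def2-SVP in the gas phase.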